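Start with the groups that sit on the reacting atoms of this step: `COC(OC)[C:6]#[N+:3][N-:1][C:9](C)=[O:8]>>COC(OC)[c:6]1[n:3][n:1][c:9](C)[o:8]1`. The step drawn here, read from left to right, is a ring closure of an N-acyl nitrile imine to a 1,3,4-oxadiazole. What do you find on the left? You find an open chain. C6 carries a dimethoxymethyl group, which is a carbon with two methoxy groups and one hydrogen, and C6 is triple-bonded to N3. N3 bears a positive formal charge, and its neighbour N1 bears a negative one. N1 is bonded to C9, and C9 carries a methyl group and a double bond to O8. And on the right? You have a neutral oxadiazole, a ring of five atoms in the order C6, N3, N1, C9, O8. Which bond is new? C6-O8 forms, and it closes the ring. Which bonds are gone? None is lost outright in the drawing. Write the product with localised double bonds and you can read the changes of order: C9-O8 drops to a single bond, N1-C9 rises to a double bond, and C6-N3, triple on the left, is double on the right. The energies are electronic, in the gas phase; each reaction energy is taken between the reactant and the product, each at its lowest located minimum; only the level of the energy changes: the geometries are those of B3LYP-D3(BJ)/def2-SVP. At M06-2X/def2-TZVP this step's reaction energy is -39.5 kcal/mol; at ωB97M-V/def2-TZVP it is -42.3 kcal/mol: a shift of -2.8 kcal/mol. In this class, with 134 steps counted, shifts run from -3.6 kcal/mol to -3.1 kcal/mol in eight cases of ten, with a median of -3.3 kcal/mol; among those counted, this step lies over that span. Given a further step of the class, take 3.3 kcal/mol off its reaction energy at M06-2X/def2-TZVP to estimate the one at ωB97M-V/def2-TZVP, give or take 0.3 kcal/mol (how far the span above reaches from its median); the margin tells how well the one level can stand in for the other in this class, not how accurate either is. Applied to this step, the rule turns -39.5 kcal/mol into -42.8 kcal/mol (less 3.3 kcal/mol); the calculation at ωB97M-V/def2-TZVP has -42.3 kcal/mol; the difference, 0.5 kcal/mol, is outside the margin.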